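Which bonds have to be made and broken, by their atom labels, in `N#C[C:4]1=[C:3](C#N)[C@@H:5]2[CH2:8][CH2:9][C@H:10]1[CH:11]=[C:6]2c1cccnc1>>N#C[c:4]1[c:3](C#N)[cH:5][c:6](-c2cccnc2)[cH:11][cH:10]1.[CH2:8]=[CH2:9]`, and what barrier does the step carry? The step drawn here, read from left to right, is a retro-Diels-Alder loss of an alkene from a bicyclooctadiene to an arene.

The bonds to break are C5-C8 and C10-C9, and no bond forms between atoms that are unbonded in the reactant. Every other change is a change of bond order. The reactant has two bridgehead carbons, C5 and C10, each bearing one hydrogen. Three two-carbon bridges link them. One is the saturated bridge of C8 and C9, two methylene groups. The second is C3-C4, drawn as a double bond, with a cyano group on each of its carbons. The third is C6-C11, also drawn as a double bond. C6 bears a pyridyl group, attached through a ring carbon with one carbon between it and the ring nitrogen, and C11 bears one hydrogen. C5 is bonded to C3 and C6, and C10 is bonded to C4 and C11.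

When C5-C8 and C10-C9 break, the saturated bridge is released. C8-C9 rises to a double bond, and these two carbons leave as ethene, `C=C`. C5-C3, C5-C6, C4-C10 and C10-C11 gain double-bond character. C3-C4 and C11-C6, the two drawn double bonds, become bonds of the new ring. That new benzene ring of `N#C[c:4]1[cH:10][cH:11][c:6](-c2cccnc2)[cH:5][c:3]1C#N` is made up of C3, C4, C10, C11, C6 and C5, with the cyano groups on C3 and C4, the pyridyl group on C6, and one hydrogen each on C5, C10 and C11.

Gas phase, electronic energies, barriers from the reactant at its lowest located minimum; the geometries come from B3LYP-D3(BJ)/def2-SVP. The barrier of this step: 33.6 kcal/mol at M06-2X/def2-TZVP; 36.7 kcal/mol at ωB97M-V/def2-TZVP; the move, +3.1 kcal/mol. That move has a median of +3.2 kcal/mol in its class (112 steps computed alike) and runs from +2.9 kcal/mol to +3.5 kcal/mol in eight of ten: this step lies inside that span. Add the class's median to a barrier at M06-2X/def2-TZVP: in eight of ten or more of these steps the sum lay within 0.3 kcal/mol of the barrier at ωB97M-V/def2-TZVP; on a next step of the class allow for as much. On this step itself 33.6 kcal/mol with the median added gives 36.8 kcal/mol, 0.1 kcal/mol from the 36.7 kcal/mol at ωB97M-V/def2-TZVP: within that allowance; taken as it is, the barrier at M06-2X/def2-TZVP misses that at ωB97M-V/def2-TZVP by 3.1 kcal/mol; this step is itself among the 112 steps counted.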